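`O=c1o[cH:4][cH:6][cH:7][cH:2]1.CS/[CH:3]=[CH:5]/C>>CS[C@@H:3]1[C@H:2]2C(=O)O[C@H:4]([CH:6]=[CH:7]2)[C@H:5]1C`

`O=c1o[cH:4][cH:6][cH:7][cH:2]1.C/[CH:3]=[CH:5]/C>>C[C@@H:3]1[C@H:2]2C(=O)O[C@H:4]([CH:6]=[CH:7]2)[C@H:5]1C`

As drawn, from left to right, either reaction is a Diels-Alder reaction of a 2-pyrone with an alkene.

Both the methylthio member and the methyl member share the same diene, the pyrone, a six-membered ring made of the ring oxygen, the carbonyl carbon and the four carbons C2, C7, C6 and C4. C2 stands next to the carbonyl carbon and C4 next to the ring oxygen; as drawn, C2-C7 and C6-C4 are the double bonds of the ring. The partner in each member is an open-chain alkene with the double bond C3-C5, and C5 carries a methyl group in both. In both members two bonds form, C2-C3 and C4-C5, and no bond of the drawing breaks. Each of C2-C7, C6-C4 and C3-C5 drops to a single bond, and C7-C6 rises to a double bond. The one group that differs stands on C3, an atom that gains a bond: a methylthio group in the methylthio member, a methyl group in the methyl member. Each product is a bridged bicyclic lactone with bridgeheads C2 and C4, joined by three two-atom bridges: C3 and C5, C7 and C6, and the carbonyl carbon and oxygen of the lactone. The new carbocycle runs through C2, C3, C5, C4, C6 and C7.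

At 1.0 kcal/mol or less a gap counts as too close to call; the numbers compared are electronic energies at B3LYP-D3(BJ)/def2-SVP; each structure is the one optimised in the gas phase, with the solvent model added by a single-point calculation; either member's barrier starts from the separated molecules.

The methylthio member comes to a barrier of 14.1 kcal/mol in the gas phase, the methyl member to one of 17.9 kcal/mol; the methylthio member's is the lower by 3.8 kcal/mol.

In a conductor-like polarizable continuum model of acetonitrile the calculation gives 13.4 kcal/mol for the methylthio member and 18.0 kcal/mol for the methyl member; the methylthio member's is the lower by 4.6 kcal/mol.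

The methylthio member's barrier moves by -0.7 kcal/mol from the gas phase to the conductor-like model of acetonitrile, the methyl member's by +0.1 kcal/mol; the gap, the methyl member's barrier less the methylthio member's, goes from +3.8 kcal/mol to +4.6 kcal/mol: a move of 0.8 kcal/mol.

Over 183 counted pairs, made of 132 reactions of this class, by size, the median move is 0.6 kcal/mol for a barrier and 0.6 kcal/mol for a gap, and eight gaps of ten move by 1.2 kcal/mol or less; the order that is called in the gas phase, in 132 pairs, stands in the conductor-like model of acetonitrile in 114, is turned round in none and is too close to call in 18; the count takes in this pair too.

Where a further pair of the class comes in, carry the gap over from the gas phase to the conductor-like model of acetonitrile unchanged and allow 1.2 kcal/mol, which covers eight cases of ten; the barriers themselves move no further in this class: 0.6 kcal/mol in the median against 0.6 kcal/mol; these numbers leave aside how near the continuum model comes to the truth.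

For this pair the gap's move is 0.8 kcal/mol: within the 1.2 kcal/mol that covers eight cases of ten; and the order stands: the lower barrier is the methylthio member's in the gas phase and in the conductor-like model of acetonitrile.

How often such an estimate holds was counted on some computed cases of the class; for further cases it may hold less often.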